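`C[C@H:7]1[C:4](=[O:3])[CH2:8][CH:9]=[C:5]1c1cccc(C#N)c1`

The forecaster thought the place to start was the carbonyl carbon C4 in its five-membered ring. The reaction as drawn is `C[C@H:7]1[C:4](=[O:3])[CH2:8][CH:9]=[C:5]1c1cccc(C#N)c1>>C/[CH:7]=[C:5](/c1cccc(C#N)c1)[CH:9]=[CH2:8].[C-:4]#[O+:3]`. In the reactant `C[C@H:7]1[C:4](=[O:3])[CH2:8][CH:9]=[C:5]1c1cccc(C#N)c1`, C4 is bonded to C7, which bears a methyl group, and to the ring methylene C8. C5 carries the aryl group with its cyano group, and C5 and C9 share the ring double bond. As drawn, from left to right, this step is a cheletropic loss of carbon monoxide from a cyclic ketone to a diene. As drawn, C7-C4 and C8-C4 break. C7-C5 and C9-C8 rise to double bonds, while C5-C9 drops to a single bond. The remaining atoms form the diene `C=C/C(=C\C)c1cccc(C#N)c1`, and C4 departs with O3 as `[C-]#[O+]`.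

The forecaster reasoned that strong carbon-carbon bonds would be traded for a weak new pi system and the very stable triple bond of carbon monoxide. It argued, mistakenly, that the departing carbon monoxide would have to leave along a bent path, when orbital symmetry allows a linear path for this kind of extrusion. It expected the aryl group on C5 to ease the barrier a little through conjugation with the developing diene. The forecaster reasoned that the methyl group would make C7 a secondary carbon better able to bear radical-like character than the primary C8. It expected C7-C4 to be the longer of the two breaking bonds at the transition state. The forecaster pictured the transition state with bond breaking under way and the carbon monoxide still clearly attached. It concluded that this point should lie midway along the path.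

Turning to the calculation, what follows is electronic energy at ωB97M-V/def2-TZVP on geometries from B3LYP-D3(BJ)/def2-SVP in the gas phase wherever nothing else is named, with each barrier counted from the reactant at its lowest located minimum. The climb comes out as a 59.8 kcal/mol barrier in electronic energy above the reactant at its lowest located minimum at ωB97M-V/def2-TZVP//B3LYP-D3(BJ)/def2-SVP in the gas phase. The blind forecast of 46.0 kcal/mol for the barrier in electronic energy above the reactant at its lowest located minimum at ωB97M-V/def2-TZVP//B3LYP-D3(BJ)/def2-SVP in the gas phase came out 13.8 kcal/mol too low. The overall change comes with a reaction energy of 26.1 kcal/mol in electronic energy between the separate, relaxed molecules of the two sides at ωB97M-V/def2-TZVP//B3LYP-D3(BJ)/def2-SVP in the gas phase.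

The geometry of the two breaking bonds comes next. Take the bond from C4 to the methyl-bearing C7. The path carries it from C7-C4 at 1.54 Å at the reactant end of the path to C7-C4 at 2.02 Å at the transition state. The forecast of 2.20 Å for C7-C4 came out 0.18 Å too long. Now take the bond from C4 to the ring methylene C8. The path carries this one from C8-C4 at 1.53 Å at the reactant end of the path to C8-C4 at 2.27 Å at the transition state. The forecast of 2.05 Å for C8-C4 came out 0.22 Å too short.

Next comes the bonding itself, and the charges are IAO charges and the bond orders are of Wiberg's kind, in the IAO basis, at B3LYP-D3(BJ)/def2-SVP. The two bonds to C4 stand at a C7-C4 bond order of 0.45 at the transition state and a C8-C4 bond order of 0.33. The other ring bonds show a C7-C5 bond order of 1.31, a C9-C8 bond order of 1.49 and a C5-C9 bond order of 1.36. The departing carbon and oxygen share a C4-O3 bond order of 2.26. The departing carbon carries 0.39 e on C4 at the reactant end of the path and then 0.20 e on C4 at the transition state.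

How far has the change gone at the top of the climb? C7-C4 has covered 53% of the way to its product bond order, and C8-C4 has covered 66% of the way to its product bond order. The two breaking bonds have made 60% of their change in bond order on average. The calculation also yields a synchronicity of 0.89 at the transition state. The path runs in one stage. On the place of the saddle along this path, the blind forecast that the transition state would be central holds: the transition state is central.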